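How does this allylic thiocyanate become an isothiocyanate, and what barrier stands on the way to each alkene?

Start with what is drawn: `FC(F)(F)c1ccc([C@H:9]([CH:3]=[CH2:1])[S:4][C:5]#[N:7])cc1>>FC(F)(F)c1ccc(/[CH:9]=[CH:3]/[CH2:1][N:7]=[C:5]=[S:4])cc1`. The carbon to look at is C9. It carries a hydrogen, the aryl ring with its trifluoromethyl group in the para position, the sulfur S4 and a vinyl group, whose inner carbon is C3 and whose methylene end is C1. S4 is joined to C5, the carbon of the cyano group, and N7 is the nitrogen of that group. Now look at the second starting structure, `FC(F)(F)c1ccc([C@@H:9]([CH:3]=[CH2:1])[S:4][C:5]#[N:7])cc1`. It is joined up identically and has the opposite configuration drawn at C9. The two starting structures are mirror images, and either enantiomer can take the path to either alkene.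

Where does the fork lie? The bonds do not tell the two paths apart. On each, N7-C1 forms and S4-C9 breaks. C9-C3 rises to a double bond, and C3-C1 drops to a single bond. C5-S4 rises to a double bond as well, and N7-C5 drops to a double bond. The paths therefore go by the name of the alkene at their end: the E-alkene path leads to `FC(F)(F)c1ccc(/C=C/CN=C=S)cc1`, and the Z-alkene path leads to `FC(F)(F)c1ccc(/C=C\CN=C=S)cc1`. On each path the reacting atoms form a ring of six atoms at the transition state.

What should separate them? The forecaster thought that the whole difference would rest on how the aryl group on C9 sits in that ring. The forecaster pictured a chair-like ring. It reasoned that a pseudo-equatorial aryl group would lead to the E-alkene. It reasoned that a pseudo-axial aryl group would lead to the Z-alkene and would meet the forming isothiocyanate fragment and the hydrogens on C1. The forecaster expected that the electronic effect of the aryl ring would be alike on both paths and would cancel. The forecaster expected that the E-alkene path would have the lower barrier, by the amount usual for an equatorial against an axial aryl group.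

Now to the energies: the level here is ωB97M-V/def2-TZVP//B3LYP-D3(BJ)/def2-SVP in the gas phase and the kind of energy electronic energy, save where another is named; a barrier is measured from the minimum at the reactant end of the path. The blind forecast that the E-alkene path would have the lower barrier holds: the barrier in electronic energy above the minimum at the reactant end of the path at ωB97M-V/def2-TZVP//B3LYP-D3(BJ)/def2-SVP in the gas phase on the Z-alkene path, 25.7 kcal/mol, is higher than that on the E-alkene path, 22.7 kcal/mol. As to the size of the gap, the blind forecast of 3.0 kcal/mol for the gap by which the E-alkene path would lie below the other, both barriers taken in electronic energy above the minimum at the reactant end of the path at ωB97M-V/def2-TZVP//B3LYP-D3(BJ)/def2-SVP in the gas phase, came out exactly right, which counts as a hit.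

The verdict on the two paths comes next. The E-alkene path is favoured over the Z-alkene path, of the paths computed: the barrier in electronic energy above the minimum at the reactant end of the path at ωB97M-V/def2-TZVP//B3LYP-D3(BJ)/def2-SVP in the gas phase of the E-alkene path lies 3.0 kcal/mol below that of the Z-alkene path.

What do the transition states themselves look like? For this question, charges are IAO charges and bond orders are Wiberg bond orders in the IAO basis, at B3LYP-D3(BJ)/def2-SVP. The transition state is central in both paths. Turning to the bond that breaks and the bond that forms, at the E-alkene transition state, S4-C9 is further along than N7-C1, and at the Z-alkene transition state, S4-C9 is further along than N7-C1. Set side by side, the two paths are about the same in the N7-C1 distance, the S4-C9 distance, the charge on N7, the charge on S4, the charge on C9 and the charge on C1, all at the transition state.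

The ends of the paths can be compared as well. Here the reaction energy in electronic energy between the minima at the two ends of the path at ωB97M-V/def2-TZVP//B3LYP-D3(BJ)/def2-SVP in the gas phase on the Z-alkene path, -6.4 kcal/mol, and that on the E-alkene path, -7.3 kcal/mol, are about the same.

One further pair of barriers belongs beside these. The E-alkene path has a 12.3 kcal/mol barrier in electronic energy above the minimum at the reactant end of the path at B3LYP-D3(BJ)/def2-SVP in the gas phase on the E-alkene path, and the Z-alkene path has a 15.3 kcal/mol barrier in electronic energy above the minimum at the reactant end of the path at B3LYP-D3(BJ)/def2-SVP in the gas phase on the Z-alkene path.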